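`[CH:5]#[N+:4][NH-:2].COC(OC)[CH:9]=[CH2:7]`

C5-C9 and N2-C7 are the two bonds you have to make in `[CH:5]#[N+:4][NH-:2].COC(OC)[CH:9]=[CH2:7]>>COC(OC)[C@H:9]1[CH:5]=[N:4][NH:2][CH2:7]1`. The step drawn here, read from left to right, is a 1,3-dipolar cycloaddition of a nitrile imine to an alkene.

Take the nitrile imine on the left of the drawing. What is it made of? It is a chain of three heavy atoms: C5, N4 and N2. C5 bears one hydrogen and is joined to N4 by a triple bond. N4 carries the formal positive charge and bears no hydrogen. N2 carries the formal negative charge and bears one hydrogen, and N4-N2 is drawn as a single bond.

Now the partner. C7 is a methylene end, joined to C9 by a double bond. C9 bears one hydrogen and a dimethoxymethyl group, a carbon that holds two methoxy groups and a hydrogen of its own. That group is the one substituent on the alkene, and it stands on C9.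

Which end meets which? The labels tell you: C5 of the chain bonds to C9, the substituted carbon, and N2 bonds to C7, the methylene end. What else changes? C5-N4 drops to a double bond, and C9-C7 drops to a single bond. N4-N2 is drawn as a single bond in the product as well, and the formal charges on N4 and N2 are gone.

What do you get? The product is a five-membered ring that holds both new bonds, and C9, bearing the dimethoxymethyl group, is a stereocentre, drawn with one configuration.

Both barriers count from the separated molecules, at B3LYP-D3(BJ)/def2-SVP in the gas phase, with geometries and harmonic frequencies of that level; in this class two molecules meet at the saddle point. Added here is the change in zero-point energy, the energy that a molecule's vibrations keep even at absolute zero. This reaction's barrier: 3.8 kcal/mol in electronic energy, 5.2 kcal/mol with zero-point energy; the correction is +1.4 kcal/mol. Over 176 counted reactions of the class: a median of +1.4 kcal/mol, +0.8 kcal/mol to +1.6 kcal/mol for four in five. A margin of 0.6 kcal/mol around the electronic barrier plus 1.4 kcal/mol took in at least four in five of these reactions: keep it for a further reaction. Here: 3.8 kcal/mol plus 1.4 kcal/mol makes 5.2 kcal/mol, against 5.2 kcal/mol computed: 0.0 kcal/mol apart, inside the margin.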